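`Cc1cc[c:6]([NH:1][C:8](=[O:3])[C@@H:5]2[C@H](C)OC(c3cc(Cl)c4ccccc4c3O)=[N:2]2)[cH:4]c1`

One end of C8-N1 carries H1 and, through C6, a benzene ring with a methyl group on the carbon opposite C6. The other end is the carbonyl carbon C8, with O3 on it and C5 beside it. C5 belongs to an oxazoline ring, and N2, the ring nitrogen, is bonded directly to C5. Here is the whole molecule: `Cc1cc[c:6]([NH:1][C:8](=[O:3])[C@@H:5]2[C@H](C)OC(c3cc(Cl)c4ccccc4c3O)=[N:2]2)[cH:4]c1`. No bond forms or breaks: this is a rotation around the carbon-nitrogen bond in an N-aryl amide. C5 and the methyl-bearing carbon beside it in the oxazoline are both stereocentres. The oxazoline carbon between its oxygen and N2 holds a naphthalene ring with a chlorine and a hydroxyl group, the hydroxyl on the carbon next to the point of attachment. Behind coordinates and energies stands OrbMol v2, which is a neural network potential. In the turn, C8 keeps O3 and C5 as the reference side, while C6 and H1 sweep round on N1.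

The drawing leaves several things open. Which group stands beside O3 at each end of the turn? Does C8-N1 stretch on the way over? Does N1 stay in one plane? Do the tolyl ring and the oxazoline hold still while the amide turns? What becomes of the contact between H1 and N2? How much does the crossing cost, and do the two end forms differ in energy?

Start with the two ends. In the form it leaves C6 stands on the side of O3, and in the form it reaches H1 does. The torsion angle O3-C8-N1-H1 is about 180° in the form it leaves, 74° at the saddle and about 0° in the form it reaches. The dihedral angle O3-C8-N1-C6 is about 0° in the form it leaves, -56° in the transition structure and about 175° in the form it reaches. At the transition state both groups on N1 lean toward O3, one on each face of the carbonyl plane.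

Next, the bonds and the nitrogen. In the form it leaves C8-N1 is 1.35 Å, at the saddle point 1.44 Å, in the form it reaches 1.36 Å. C8-C5 is 1.52 Å in the form it leaves, 1.53 Å in the transition structure and 1.53 Å in the form it reaches. The sum of the three bond angles at N1 moves from 360° through about 340° at the saddle to 360°.

Then the neighbours. C6-N1 turns as well on the way: at the saddle point the tilt about C6-N1, counted from flat, comes to about 35°; it is about 10° in the form it leaves and about 85° in the form it reaches. A turn about C8-C5 comes with the motion: at the saddle point the torsion angle N1-C8-C5-N2 comes to -50°; it is about -5° in the form it leaves and about -30° in the form it reaches. The contact H1···N2 measures 3.6 Å in the transition structure, against 2.2 Å in the form it leaves and 3.9 Å in the form it reaches. The potential aims to copy ωB97M-V in def2-TZVPD.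

Now the energies. The measure is gas-phase electronic energy, from the starting form, save where noted. The path crosses a saddle point 20.5 kcal/mol above the start in electronic energy, and the same crossing carries a barrier of 19.1 kcal/mol in free energy at 298 K, Grimme's treatment of low modes. The path was followed from a single initial conformer. For the two end forms, the balance comes out like this. The end minus the start is 0.6 kcal/mol in electronic energy, too little to call one the lower. In free energy at 298 K the end lies at 1.4 kcal/mol against the start. Just one of the two paths over the top was calculated.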